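A: Start with the reactant as drawn, `N1[C@@H]2[C@H]1[C@@H:5]1[O:4][C@H:8]21`. A ring of four carbons carries an aziridine on one edge and an epoxide on the opposite edge. C5 and C8 are the two epoxide carbons, both bonded to O4, and each is also bonded to one aziridine carbon. C5 bears H5.

B: And the product?

A: `N1[C@@H]2[C@H]1[C-:5]=[O+:4][CH2:8]2`. C8-C5 breaks, C5-H5 breaks, and C8-H5 forms. The nitrogen ring stays. What remains around it is a ring of five atoms: the two aziridine carbons, C5, O4 and C8. C8 is now a methylene carbon next to oxygen, and C5 is drawn with a formal negative charge, doubly bonded to a formally positive O4.

B: Three reacting atoms, then: C5, H5 and C8, a ring of three at the transition state. What would one expect from the drawings alone?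

A: The forecaster reasoned that the bond shared by the two small rings should be the weakest one and that its stretching would start the motion. It thought that the hydrogen would shift only once the carbon-carbon bond had opened, so that the path should run in two phases through a single saddle. The forecaster judged that the step should cost energy because the product is a divalent carbon, and it expected a late transition state on that ground. The forecaster argued that opening both small rings would keep the barrier under that of an ordinary carbon-carbon cleavage.

B: Then follow the path. Conventions before anything else.

A: For the energies, what follows is electronic energy at B3LYP-D3(BJ)/def2-SVP in the gas phase wherever nothing else is named, with each barrier counted from the minimum at the reactant end of the path. For the bonds, by bond order is meant the Wiberg bond order in the IAO basis, by charge the IAO charge.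

B: Where do the three reacting atoms stand near the start of the stretch?

A: Look at the distance from H5 to C8 and at the shared bond: 6% into the stretch of the path in which the bonds change, the electronic energy at B3LYP-D3(BJ)/def2-SVP in the gas phase stands at 34.8 kcal/mol above the minimum at the reactant end of the path; C8-H5 is 1.89 Å long (bond order 0.03), C5-H5 is 1.11 Å long (0.89), C8-C5 is 1.69 Å long (0.89).

B: How high is the top?

A: The calculation finds a barrier in electronic energy above the minimum at the reactant end of the path at B3LYP-D3(BJ)/def2-SVP in the gas phase that comes to 59.4 kcal/mol. On the same geometries the second level gives a barrier in electronic energy above the minimum at the reactant end of the path at ωB97M-V/def2-TZVP//B3LYP-D3(BJ)/def2-SVP in the gas phase that comes to 56.7 kcal/mol.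

B: And against the estimate?

A: The blind forecast of 42.0 kcal/mol for the barrier in electronic energy above the minimum at the reactant end of the path at B3LYP-D3(BJ)/def2-SVP in the gas phase was 17.4 kcal/mol too low.

B: Where on the stretch does the saddle sit?

A: In the calculation, the transition state comes at 50% of the stretch of the path in which the bonds change. On its position, the blind forecast that the transition state would be late does not hold: judged by how far the bond changes have come, the transition state is central.

B: Now past the top. I want to see which carbon H5 belongs to, and what remains between C5 and C8.

A: On the product side, 74% into the stretch of the path in which the bonds change, the electronic energy at B3LYP-D3(BJ)/def2-SVP in the gas phase stands at 52.2 kcal/mol above the minimum at the reactant end of the path; C8-H5 is 1.14 Å long (bond order 0.78), C5-H5 is 1.72 Å long (0.11), C8-C5 is 1.84 Å long (0.28).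

B: Does the path show separate phases?

A: As to its shape, the blind forecast that the path would run in two stages does not hold: the path runs in one stage.

B: That leaves the sequence of the carbon-carbon bond and the new bond to hydrogen.

A: Concerning that sequence, the forecast that C8-C5 would change before C8-H5 along the path stays open: the calculation does not settle it.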